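`C[C:4](C)=[C:7]=O.Cl[C:6]#[CH:5]`

Two methyl groups sit on C4 of the ketene `C[C:4](C)=[C:7]=O`, and C4 carries nothing else beyond its double bond to C7. C7 in turn bears the oxygen, drawn with a double bond, and neither a hydrogen nor any other group. In the alkyne `[CH:5]#[C:6]Cl` the two reacting carbons differ in what they bear: C6 has the chlorine, C5 a single hydrogen, and a triple bond joins them. Written with labels on the reacting atoms, the reaction is `C[C:4](C)=[C:7]=O.Cl[C:6]#[CH:5]>>C[C:4]1(C)[C:7](=O)[C:6](Cl)=[CH:5]1`. As drawn, from left to right, this step is a [2+2] cycloaddition of a ketene with an alkyne to a cyclobutenone. Four carbons take part, two from each molecule. Every atom of both reactants appears in the product, and the drawn structures mark no bond as broken outright. Two new bonds link the molecules. C4-C5 forms between the ketene carbon with the two methyl groups and the alkyne carbon with the hydrogen. C7-C6 forms between the ketene carbon with the oxygen and the alkyne carbon with the chlorine. Within the ketene, C4-C7 drops to a single bond; within the alkyne, C6-C5 drops to a double bond. The carbon-oxygen double bond stands on both sides of the arrow. What is new in the product `C[C:4]1(C)[CH:5]=[C:6](Cl)[C:7]1=O` is a four-membered carbon ring of C4, C7, C6 and C5. In that ring C4 is a saturated carbon with its two methyl groups, C7 is a ketone carbon between C4 and C6, and C6 and C5 are the two ends of the ring double bond, with the chlorine on C6 and the hydrogen on C5. The geometries come from B3LYP-D3(BJ)/def2-SVP; the barriers, electronic energies in the gas phase, count from the separated molecules. This step's barrier is 24.1 kcal/mol at B3LYP-D3(BJ)/def2-SVP and 26.1 kcal/mol at B3LYP-D3(BJ)/def2-TZVP: it moves by +2.0 kcal/mol. In its class, 33 steps computed alike, the same change comes to +2.9 kcal/mol in the median and to between +2.2 kcal/mol and +3.8 kcal/mol in eight of ten: this step lies under the lower end of that span. Add the class's median to a barrier at B3LYP-D3(BJ)/def2-SVP: in eight of ten or more of these steps the sum lay within 0.9 kcal/mol of the barrier at B3LYP-D3(BJ)/def2-TZVP; on a next step of the class allow for as much. On this step itself 24.1 kcal/mol with the median added gives 27.0 kcal/mol, 0.9 kcal/mol from the 26.1 kcal/mol at B3LYP-D3(BJ)/def2-TZVP: within that allowance; that allowance is the span's longer side: a step can lie beyond the nearer end of the span and within the allowance; taken as it is, the barrier at B3LYP-D3(BJ)/def2-SVP misses that at B3LYP-D3(BJ)/def2-TZVP by 2.0 kcal/mol; this step is one of the 33 steps counted.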